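`C[C@:5]12C[C@H:1]1[C:8](=O)[O:2]2`

The bonds to be made and broken lie between labelled atoms: C1-C8, C5-O2, C5-C1 and C8-O2 in `C[C@:5]12C[C@H:1]1[C:8](=O)[O:2]2>>C[C:5]1=[CH:1]C1.O=[C:8]=[O:2]`. The bonds that change in this step: a carbon-carbon bond breaks, a carbon-oxygen bond breaks, a carbon-carbon single bond becomes a double bond and a carbon-oxygen single bond becomes a double bond; the members of its class, steps that start from one molecule, drawn from two public data sets and recomputed here, share this pattern. Membership goes by the changing bonds and by which of them share an atom, not by what else the molecule bears; the largest member has 9 non-hydrogen atoms.

The reactant is a small bicyclic lactone. Its four-membered lactone ring runs C5, C1, C8, O2, and C5 and C1 also belong to a three-membered carbocycle whose third atom is a methylene carbon. C5 is a quaternary carbon: it bears the methyl group, the methylene carbon, C1 and the ring oxygen O2. C1 bears one hydrogen, the methylene carbon, C5 and the carbonyl carbon C8. C8 carries a carbonyl oxygen beside O2. The C1-C8 bond breaks and the C5-O2 bond breaks, which takes C8 and both its oxygens off the carbocycle. That unit leaves as carbon dioxide, `O=[C:8]=[O:2]`, in which C8-O2 rises to a double bond. The hydrocarbon is the cyclopropene `C[C:5]1=[CH:1]C1`: C5-C1 rises to a double bond inside the three-membered ring, with the methyl group on C5 and one hydrogen on C1. At the saddle point the reacting atoms C5, C1, C8 and O2 form a ring of four atoms.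

The two barriers are taken from the minimum at the reactant end of the path; one level serves throughout, B3LYP-D3(BJ)/def2-SVP in the gas phase, for geometries and harmonic frequencies too; in this class one molecule passes through the saddle point. No vibration is ever at rest; what all of them keep at absolute zero is the zero-point energy, and its change enters the barrier. This step's barrier goes from 44.4 kcal/mol in electronic energy to 41.0 kcal/mol with zero-point energy: by -3.4 kcal/mol. Four in five of 90 counted steps of the class show a correction from -4.0 kcal/mol to -2.4 kcal/mol, median -3.1 kcal/mol; this step's correction lies inside that range. With 3.1 kcal/mol taken off, the electronic barrier met the barrier with zero-point energy within 0.9 kcal/mol in at least four of five counted steps; the same serves for a further step of the class. Checked on this step itself: 41.3 kcal/mol from the rule, 41.0 kcal/mol from the calculation, a distance of 0.3 kcal/mol, inside the margin.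

How often such an estimate holds was counted on some computed cases of the class; for further cases it may hold less often.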